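Two bonds have to be made in `CC[CH:5]=[C:3]=O.O=[C:8]=[CH:9]Cl>>CC[C@@H:5]1[C:3](=O)[C@@H:9](Cl)[C:8]1=O`: C5-C8 forms and C3-C9 forms, while C5-C3 drops to a single bond and C9-C8 drops to a single bond. The step drawn here, read from left to right, is a [2+2] cycloaddition of two ketenes to a cyclobutane-1,3-dione. One ketene, `CC[CH:5]=[C:3]=O`, is ethylketene: C5 carries an ethyl group and one hydrogen and is double-bonded to C3, the central ketene carbon, which bears a double-bonded oxygen. The other, `O=[C:8]=[CH:9]Cl`, is chloroketene: C9 carries a chlorine atom and one hydrogen and is double-bonded to C8, its central ketene carbon, which also bears a double-bonded oxygen. The right side is the single molecule `CC[C@@H:5]1[C:3](=O)[C@@H:9](Cl)[C:8]1=O`. Its ring runs C5, C3, C9, C8, with the carbonyl carbons C3 and C8 facing each other across it. C5 and C9 are its two stereocentres, drawn with defined configuration. All energies are electronic energies in the gas phase; the geometries come from B3LYP-D3(BJ)/def2-SVP and stay the same at both levels; each reaction energy is taken between the separate, relaxed molecules of the two sides. This step's reaction energy is -32.4 kcal/mol at B3LYP-D3(BJ)/def2-SVP and -26.1 kcal/mol at B3LYP-D3(BJ)/def2-TZVP; the shift is +6.3 kcal/mol. Over 52 counted steps of this class, the shift has a median of +6.9 kcal/mol, eight of ten from +6.0 kcal/mol to +8.0 kcal/mol; this step, not one of those counted, lies inside that span. For a further step of this class, its reaction energy at B3LYP-D3(BJ)/def2-SVP plus 6.9 kcal/mol stands for the one at B3LYP-D3(BJ)/def2-TZVP, usually to within 1.1 kcal/mol, as far as that span reaches from the median; what the margin covers is the shift's spread among the counted steps, not the error of either level. This step by the rule: -32.4 kcal/mol plus 6.9 kcal/mol comes to -25.5 kcal/mol, against -26.1 kcal/mol at B3LYP-D3(BJ)/def2-TZVP; the difference, 0.6 kcal/mol, is inside the margin.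

How often such an estimate holds was counted on some computed cases of the class; for further cases it may hold less often.

This step's reaction energy is better taken from ωB97M-V/def2-TZVP, which on the same geometries gives -32.0 kcal/mol.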